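How high is the barrier of this step, when one saddle point can be quoted as several numbers?

Start with the step as drawn: `C[C:3](=[CH2:1])[C:8](F)=[CH2:4].c1coc(C[CH:5]=[O:7])c1>>C[C:3]1=[C:8](F)[CH2:4][C@H:5](Cc2ccco2)[O:7][CH2:1]1`. C3 bears a methyl group and C8 bears a fluorine. Each of them sits next to a methylene end, C1 on C3 and C4 on C8. C5 is the aldehyde carbon, double-bonded to O7, and it carries a methylene group joined to the furan ring.

As drawn, from left to right, this step is a hetero-Diels-Alder reaction of a diene with a heterodienophile.

Two bonds form, C4-C5 and C1-O7, and a ring of six atoms closes. C3-C8 rises to a double bond. C4-C8 and C3-C1 each drop to a single bond, and C5-O7 drops to a single bond.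

A forecaster reasoned that an aldehyde with only an alkyl substituent would be a weak partner. It reasoned that the aldehyde's reluctance to engage would set the barrier. The forecaster expected an exothermic step. It thought the new carbon-oxygen sigma bond would bring a strong gain. It reasoned that losing the strong carbonyl pi bond would limit that gain.

Now for numbers, and first their convention: unless something else is named, an energy here is an electronic energy at ωB97M-V/def2-TZVP on geometries from B3LYP-D3(BJ)/def2-SVP in the gas phase and a barrier is counted from the separated molecules. On that footing the calculation finds a barrier that comes to 24.5 kcal/mol above the separated molecules, in electronic energy at ωB97M-V/def2-TZVP//B3LYP-D3(BJ)/def2-SVP in the gas phase. The blind forecast of 29.0 kcal/mol for the barrier in electronic energy above the separated molecules at ωB97M-V/def2-TZVP//B3LYP-D3(BJ)/def2-SVP in the gas phase came out 4.5 kcal/mol too high.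

Let us walk through the kinds of energy from this bare electronic value. Next in line is a barrier that comes to 26.1 kcal/mol above the separated molecules, in electronic energy with zero-point energy at ωB97M-V/def2-TZVP//B3LYP-D3(BJ)/def2-SVP in the gas phase. Enthalpy brings a barrier that comes to 25.6 kcal/mol above the separated molecules, in enthalpy at ωB97M-V/def2-TZVP//B3LYP-D3(BJ)/def2-SVP in the gas phase.

The free energy of activation is the free-energy difference between the transition state and its starting point, the enthalpy of activation minus temperature times the entropy of activation.

The harmonic treatment brings a barrier that comes to 38.2 kcal/mol above the separated molecules, in free energy (harmonic, 1 atm) at ωB97M-V/def2-TZVP//B3LYP-D3(BJ)/def2-SVP in the gas phase. Treating the low modes after Grimme gives a barrier that comes to 39.6 kcal/mol above the separated molecules, in free energy (low modes after Grimme, 1 atm) at ωB97M-V/def2-TZVP//B3LYP-D3(BJ)/def2-SVP in the gas phase. With the other standard state, the harmonic treatment has a barrier that comes to 36.3 kcal/mol above the separated molecules, in free energy (harmonic, 1 M) at ωB97M-V/def2-TZVP//B3LYP-D3(BJ)/def2-SVP in the gas phase. The low modes after Grimme, in that same standard state, give a barrier that comes to 37.7 kcal/mol above the separated molecules, in free energy (low modes after Grimme, 1 M) at ωB97M-V/def2-TZVP//B3LYP-D3(BJ)/def2-SVP in the gas phase.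

So far every count has begun at the separated molecules. The two partners also form a complex, and that minimum is a starting point of its own. From there the calculation has a barrier that comes to 26.9 kcal/mol above the complex of the two partners, in electronic energy at ωB97M-V/def2-TZVP//B3LYP-D3(BJ)/def2-SVP in the gas phase. The free-energy count with low modes after Grimme shows a barrier that comes to 29.8 kcal/mol above the complex of the two partners, in free energy (low modes after Grimme, 1 atm) at ωB97M-V/def2-TZVP//B3LYP-D3(BJ)/def2-SVP in the gas phase.

Now to the distance between the two zeros themselves. Counted from the complex of the two partners the barrier in electronic energy at B3LYP-D3(BJ)/def2-SVP in the gas phase is 3.3 kcal/mol higher than counted from the separated molecules. One caution: in a basis of this size each partner borrows the other's basis functions once the two are close, which lowers the complex and the transition state by a few kcal/mol against the separated molecules (basis-set superposition).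

That leaves the place where the step leads. The step has a reaction energy that comes to -24.7 kcal/mol between the minima at the two ends of the path, in electronic energy at B3LYP-D3(BJ)/def2-SVP in the gas phase. The step also has a reaction energy that comes to -25.9 kcal/mol between the minima at the two ends of the path, in electronic energy at ωB97M-V/def2-TZVP//B3LYP-D3(BJ)/def2-SVP in the gas phase. The two sides show a reaction energy that comes to -30.2 kcal/mol between the separate, relaxed molecules of the two sides, in electronic energy at ωB97M-V/def2-TZVP//B3LYP-D3(BJ)/def2-SVP in the gas phase. The blind forecast of -19.0 kcal/mol for the reaction energy in electronic energy between the separate, relaxed molecules of the two sides at ωB97M-V/def2-TZVP//B3LYP-D3(BJ)/def2-SVP in the gas phase came out 11.2 kcal/mol too high.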